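Question: for the step `[c:5]1(c2ccccc2[nH]c1)[CH:1]C/C(c1ccccc1)=N/NC(N)=S.O(C(=O)[CH:4]=[CH2:6])C>>c1cccc(c1)/C(C[C@H:1]([c:5]1c2ccccc2[nH]c1)[CH2:6][CH:4]C(=O)OC)=N\NC(N)=S`, what is the barrier, and how long is the forming bond C1-C6 at the transition state?

The forecaster could see the structures, the bonds that change, the level and the medium, and it could see no number of the calculation. In the substrate, C1 bears one hydrogen and is joined to C5 of the indole ring. In the methyl acrylate, C6 is the terminal methylene carbon, and C4 is the alkene carbon that carries the ester group. In the product, C1-C6 is a new bond, C6-C4 becomes single, and the radical centre stands on C4.

What happens here is an attack of a carbon radical on an alkene that bears an acceptor group.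

The forecaster reasoned that the radical at C1 is strongly delocalised into the indole ring. It reasoned that forming the new bond would cost this delocalisation, and that the radical on C4 would be stabilised less. The driving force should therefore be moderate. Polar charge transfer at the saddle point should help, with a nucleophilic radical meeting a good acceptor. The forecaster pictured the two partners held to each other by dispersion and by stacking of the acrylate on the indole ring. It expected much of this binding to be lost at the transition state, so that the barrier should exceed the intrinsic cost of the addition. The forecaster reasoned that reactive alkyl radicals add through early transition states. It expected a somewhat later transition state for this stabilised radical with its weaker driving force. That should make the forming bond somewhat shorter than in those additions.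

Gas-phase electronic energy is meant, measured from the two partners' complex. The geometries and energies were computed with OrbMol v2 (a neural network potential).

For the energy of the whole step, the calculation shows a -15.4 kcal/mol reaction energy, between the minima at either end. The addition itself faces a barrier of 8.5 kcal/mol. The blind forecast of 11.0 kcal/mol for the barrier came out 2.5 kcal/mol too high. The barrier starts from a single arrangement and conformer of the partners, and a lower one is not ruled out.

Now the geometry. The optimised reactants have C6-C4 of length 1.32 Å at the path's reactant end and a C1-C5 distance of 1.39 Å at the reactant end of the path. The product has C1-C6 of length 1.55 Å at the path's product end, a C6-C4 distance of 1.48 Å at the product end of the path and a C1-C5 distance of 1.50 Å at the end of the path. The saddle point shows C6-C4 of length 1.36 Å in the transition state and a C1-C5 distance of 1.43 Å in the transition state. For the forming bond the same structure has C1-C6 of length 2.18 Å at the saddle point, and the guess of 2.25 Å for C1-C6 turned out 0.07 Å too long. The potential aims to copy ωB97M-V/def2-TZVPD.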